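Student: How high is the barrier for this step, and how much does that number depend on the level of theory?

Tutor: Let us begin with the drawing. The step as drawn is `Br/[CH:1]=[CH:7]/[CH:2]=[CH2:5].C[C:4](C)=[CH:9]C(=O)C(F)(F)F>>C[C:4]1(C)[CH2:5][CH:2]=[CH:7][C@@H:1](Br)[C@@H:9]1C(=O)C(F)(F)F`. C1 bears a bromine atom and one hydrogen, and it ends a chain of four carbons whose other end, C5, is a methylene end. In the partner molecule, C4 bears two methyl groups, and C9 bears one hydrogen and the trifluoroacetyl group. Two bonds form, C5-C4 and C1-C9, and the product as drawn has a six-membered ring. C4-C9 drops to a single bond. C5-C2 drops to a single bond, C7-C1 drops to a single bond, and C2-C7 rises to a double bond.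

The step drawn here, read from left to right, is a Diels-Alder reaction.

At the saddle point the reacting atoms form a ring of six atoms, and its shape is exo, with the trifluoroacetyl carbonyl group s-cis to the C4-C9 double bond. That saddle point and the minima on both sides were optimised at B3LYP-D3(BJ)/def2-SVP in the gas phase. Every other level we meet is a single point on those geometries.

Two questions are open. How high is the barrier, and what does the reaction energy come to? And how far do those numbers differ from level to level?

Unless the sentence names something else, read every energy as electronic energy at B3LYP-D3(BJ)/def2-SVP in the gas phase and every barrier as measured from the separated molecules. The calculation gives this saddle point a barrier of 13.6 kcal/mol above the separated molecules, in electronic energy at B3LYP-D3(BJ)/def2-SVP in the gas phase. The step as a whole has a reaction energy that comes to -40.2 kcal/mol between the separate, relaxed molecules of the two sides, in electronic energy at B3LYP-D3(BJ)/def2-SVP in the gas phase.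

Now the other levels, one at a time. The second level gives this saddle point a barrier of 16.9 kcal/mol above the separated molecules, in electronic energy at M06-2X/6-31G(d)//B3LYP-D3(BJ)/def2-SVP in the gas phase. For the step as a whole, the single points yield a reaction energy that comes to -46.7 kcal/mol between the separate, relaxed molecules of the two sides, in electronic energy at M06-2X/6-31G(d)//B3LYP-D3(BJ)/def2-SVP in the gas phase. Set against the geometry's own level, from B3LYP-D3(BJ)/def2-SVP to M06-2X/6-31G(d)//B3LYP-D3(BJ)/def2-SVP the barrier, counted from the separated molecules, rises by 3.3 kcal/mol; both barriers are in electronic energy in the gas phase.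

The third level gives the saddle point a barrier of 12.2 kcal/mol above the separated molecules, in electronic energy at PBE0-D3(BJ)/def2-SVP//B3LYP-D3(BJ)/def2-SVP in the gas phase. The step as a whole then shows a reaction energy that comes to -49.1 kcal/mol between the separate, relaxed molecules of the two sides, in electronic energy at PBE0-D3(BJ)/def2-SVP//B3LYP-D3(BJ)/def2-SVP in the gas phase. Set against the geometry's own level once more, from B3LYP-D3(BJ)/def2-SVP to PBE0-D3(BJ)/def2-SVP//B3LYP-D3(BJ)/def2-SVP the barrier, counted from the separated molecules, falls by 1.4 kcal/mol; both barriers are in electronic energy in the gas phase.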